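The forecaster could see the drawn structures and the bonds that change, along with the level and the medium, and it could see no number from the calculation. The step as drawn is `C[C:3](CC1CC1)=[O+:5][BH3-:1]>>C[C@H:3](CC1CC1)[O:5][BH2:1]`. As drawn, from left to right, this step is a hydride shift from boron to carbon in the Lewis adduct of a borane and a carbonyl compound.

Read the two sides as you would read any scheme. On the left, boron B1 is bonded to the carbonyl oxygen O5 and carries three hydrogens, H1 among them. O5 has a formal positive charge and B1 a formal negative one. C3 is the carbonyl carbon, and it bears a methyl group and a cyclopropylmethyl group, whose three-membered ring stands one carbon away from C3. On the right, the former H1 is bonded to C3, which now carries four different groups: hydrogen, methyl, cyclopropylmethyl and the oxygen. The formal charges are gone, and B1 keeps its two remaining hydrogens and its link to O5. So H1-C3 forms and B1-H1 breaks, while C3-O5 drops to a single bond.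

The forecaster reasoned that coordination to B1 would leave C3 strongly polarized and electrophilic, and that H1 could swing over to it from B1. It reasoned that the two alkyl groups on C3 would push some electron density into it and would raise the barrier above that of a simple aldehyde. The cyclopropane ring was thought to act as one more ordinary alkyl group, too far from C3 to conjugate with it. The forecaster expected the step to be strongly downhill, with a weak coordinate B1-O5 contact and B1-H1 traded for a strong H1-C3 and a covalent B1-O5. It argued that this driving force and the preorganization by coordination would keep the barrier down. From that downhill run it expected an early transition state. The forecaster expected B1-H1 to be stretched somewhat above its normal bonded value. H1-C3 should still be well above a normal bond length, with C3 only beginning to pyramidalize.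

What does the calculation make of the step? What follows is electronic energy at ωB97M-V/def2-TZVP on geometries from B3LYP-D3(BJ)/def2-SVP in the gas phase wherever nothing else is named, with each barrier counted from the minimum at the reactant end of the path. Start with the shape of the path. The path runs in two stages through a single transition state, with no minimum between them. That saddle point has a single imaginary frequency of 216i cm-1. H1-C3 makes up 99% of the stretching of the two forming and breaking bonds in the imaginary mode, and B1-H1 makes up 1% of the stretching of the two forming and breaking bonds in the imaginary mode.

How high is the climb? The barrier in electronic energy above the minimum at the reactant end of the path in the gas phase, always with the saddle point and the minima on both sides as optimised at B3LYP-D3(BJ)/def2-SVP, comes to 15.8 kcal/mol at B3LYP-D3(BJ)/def2-SVP, 13.0 kcal/mol at M06-2X/6-311+G(d,p), 13.4 kcal/mol at M06-2X/def2-TZVP, 14.1 kcal/mol at ωB97X-D/def2-TZVP and 13.4 kcal/mol at ωB97M-V/def2-TZVP. The blind forecast of 9.0 kcal/mol for the barrier in electronic energy above the minimum at the reactant end of the path at ωB97M-V/def2-TZVP//B3LYP-D3(BJ)/def2-SVP in the gas phase came out 4.4 kcal/mol too low. At the other end of the path, the step closes with a reaction energy in electronic energy between the minima at the two ends of the path at ωB97M-V/def2-TZVP//B3LYP-D3(BJ)/def2-SVP in the gas phase that comes to -33.3 kcal/mol.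

Now the geometry at the top, beginning on the carbon side. The optimised structure has H1-C3 measuring 2.16 Å at the transition state. The forecast of 1.50 Å for H1-C3 came out 0.66 Å too short. The finished bond comes to H1-C3 measuring 1.11 Å at the product end of the path.

Next, the boron side. The optimised structures show B1-H1 measuring 1.23 Å at the reactant end of the path and B1-H1 measuring 1.23 Å at the transition state. The forecast of 1.35 Å for B1-H1 came out 0.12 Å too long.

How far have the bonds come at this point? Charges are IAO charges and bond orders are Wiberg bond orders in the IAO basis, at B3LYP-D3(BJ)/def2-SVP. The saddle point carries a bond order of 0.04 for H1-C3 at the transition state and a bond order of 0.91 for B1-H1. Its other two bonds of interest show a bond order of 1.51 for C3-O5 and a bond order of 0.50 for B1-O5. H1-C3 stands at 1% of its change in bond order, and B1-H1 stands at 5% of its change in bond order. At the transition state, B1-H1 and H1-C3 are about equally far along. On average the two forming and breaking bonds stand at 3% of their change in bond order at the transition state. On where the saddle point stands along the path, the blind forecast that the transition state would be early holds: the transition state is early.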